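`[Cl:1][C:3][Cl:7].CN(C)C(=O)[C:5]#[CH:6]`

The carbon C3 of `[Cl:1][C:3][Cl:7]` carries two chlorine atoms, Cl1 and Cl7. The second partner, `[CH:6]#[C:5]C(=O)N(C)C`, has a carbon-carbon triple bond between C5 and C6. C6 is the terminal carbon and bears one hydrogen. C5 bears the carbonyl carbon of the dimethylamide group, whose nitrogen carries two methyl groups. The two ends of the triple bond therefore carry different groups.

What has to happen can be read from the drawing. C3 ends up bonded to both alkyne carbons: C3-C6 is a new bond and C3-C5 is a new bond. Between C5 and C6 the drawn triple bond has become a double bond. The chlorine atoms stay on C3, and the amide group stays on C5. The drawn product, `CN(C)C(=O)C1=CC1(Cl)Cl`, holds a three-membered ring.

The step drawn here, read from left to right, is an addition of a singlet carbene to an alkyne (a cyclopropene forms).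

How many stages should the path have? The forecaster reasoned that the path would run in one stage. It pictured one barrier between the partners and the ring, with no intermediate in between. The forecaster argued that the empty orbital of C3 would reach for the pi system at one end of the alkyne, and that the lone pair of C3 would then engage the other end.

Which end should C3 engage first? The forecaster thought that the amide group would pull electron density toward its own end of the pi system. The forecaster then mistook the terminal carbon C6 for the better donor toward an electrophilic carbene, though the amide group in fact makes C6 the electron-poor, electrophilic end of the alkyne. The forecaster concluded that C3-C6 would change before C3-C5.

How high should the barrier be, and where should the transition state lie? The forecaster reasoned that a strongly electrophilic carbene would meet an alkyne deactivated by the amide group. The barrier should therefore be higher than for an unactivated alkyne. The forecaster assumed that alkynes would be less reactive than alkenes toward such a carbene. The forecaster inferred an early transition state from a strongly exothermic reaction, with long forming bonds and a triple bond still little distorted.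

The calculation takes over here. Energies are given in electronic energy at B3LYP-D3(BJ)/def2-SVP in the gas phase, unless something else is named, and a barrier is counted from the complex of the two partners. For the bonds, the bond orders are of Wiberg's kind, in the IAO basis and the charges are IAO charges.

Where on the path does the transition state lie? The transition state lies at 22% of the stretch of the path in which the bonds change. The blind forecast that the transition state would be early holds: judged by how far the bond changes have come, the transition state is early.

How high is the barrier at that point? The calculation finds a barrier in electronic energy above the complex of the two partners at B3LYP-D3(BJ)/def2-SVP in the gas phase that comes to 2.1 kcal/mol. Beside it stands a barrier in electronic energy above the complex of the two partners at ωB97M-V/def2-TZVP//B3LYP-D3(BJ)/def2-SVP in the gas phase that comes to 5.1 kcal/mol. The blind forecast of 9.0 kcal/mol for the barrier in electronic energy above the complex of the two partners at B3LYP-D3(BJ)/def2-SVP in the gas phase lies 6.9 kcal/mol over the calculated value.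

Is there an intermediate on the way from the partners to the ring? The blind forecast that the path would run in one stage holds: the path runs in one stage.

And the two new bonds, where in the stretch is each of them half changed? C3-C6 is half changed at 37% of the stretch of the path in which the bonds change, and C3-C5 is half changed at 52% of that stretch. The blind forecast that C3-C6 would change before C3-C5 along the path has the numbers leaning its way: they put C3-C6 ahead, though not by enough on every measure for a firm call.

The atoms to watch along the path are C3, C5 and C6, with the distances C3-C6 and C3-C5 and their bond orders. 25% into the stretch of the path in which the bonds change, the electronic energy at B3LYP-D3(BJ)/def2-SVP in the gas phase stands at 2.0 kcal/mol above the complex of the two partners; C3-C6 is 2.20 Å long (bond order 0.28), C3-C5 is 2.64 Å long (0.20).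

The same two bonds are worth reading again towards the close of the stretch. 98% into that stretch the energy stands at -51.4 kcal/mol; C3-C6 is 1.44 Å long (bond order 1.05), C3-C5 is 1.59 Å long (0.86).

At 98% of that stretch the path is not yet at its end: the energy there lies 15.1 kcal/mol above the minimum at the product end of the path. Between its two ends the path has a reaction energy in electronic energy between the minima at the two ends of the path at B3LYP-D3(BJ)/def2-SVP in the gas phase that comes to -66.5 kcal/mol.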